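Here is what we have on the board: `Fc1cc(F)cc([C:8]([CH:9]=[C:4]=[O:3])=[O:6])c1.C1C[C:10](=[O:1])C1>>Fc1cc(F)cc([C:8]2=[CH:9][C:4](=[O:3])[O:1][C:10]3(CCC3)[O:6]2)c1`. On the left, C8 carries the difluorophenyl ring and the carbonyl oxygen O6. C8 is also bonded to C9, and C9 is bonded to C4, the central ketene carbon, which bears O3. In the partner, C10 is the carbonyl carbon of a four-membered ring ketone, and O1 is its oxygen. To reach the product, O6-C10 forms and C4-O1 forms, so a six-membered ring closes through C8, C9, C4, O1, C10 and O6. C10 ends up as a spiro carbon shared with the four-membered ring. C8-C9 rises to a double bond, O6-C8 drops to a single bond, C9-C4 drops to a single bond, and C10-O1 drops to a single bond.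

As drawn, from left to right, this step is a [4+2] cycloaddition of an alpha-oxoketene with a carbonyl compound to a 1,3-dioxin-4-one.

Now we ask what a forecaster working from these drawings expected. The forecaster reasoned that C4 was the most electrophilic site. The forecaster thought the fluorinated ring would sharpen that electrophilicity by pulling density away from the ketene. It reasoned that negative charge would spread onto O3 and O6 at the transition state. It expected the framework to stabilise that charge, and it concluded that the barrier should be low. The forecaster expected a clearly downhill reaction because a carbonyl double bond and a cumulene would give way to two single bonds and a conjugated ester. The four-membered ring should help further, since C10 would go from trigonal to tetrahedral.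

Now we turn to the calculation: barriers are counted from the separated molecules; unless something else is named they are given in electronic energy, in the gas phase, at ωB97M-V/def2-TZVP//B3LYP-D3(BJ)/def2-SVP. The saddle point of this step stands at a barrier in electronic energy above the separated molecules at ωB97M-V/def2-TZVP//B3LYP-D3(BJ)/def2-SVP in the gas phase that comes to 2.1 kcal/mol. On the height of this saddle point, the blind forecast of 11.0 kcal/mol for the barrier in electronic energy above the separated molecules at ωB97M-V/def2-TZVP//B3LYP-D3(BJ)/def2-SVP in the gas phase lies 8.9 kcal/mol over the calculated value.

Let us go through the kinds of energy. Next on the board stands a barrier in electronic energy with zero-point energy above the separated molecules at ωB97M-V/def2-TZVP//B3LYP-D3(BJ)/def2-SVP in the gas phase that comes to 4.1 kcal/mol. Beneath it we write a barrier in enthalpy above the separated molecules at ωB97M-V/def2-TZVP//B3LYP-D3(BJ)/def2-SVP in the gas phase that comes to 3.3 kcal/mol. Then comes a barrier in free energy (harmonic, 1 atm) above the separated molecules at ωB97M-V/def2-TZVP//B3LYP-D3(BJ)/def2-SVP in the gas phase that comes to 18.1 kcal/mol. The treatment of the low modes enters with a barrier in free energy (low modes after Grimme, 1 atm) above the separated molecules at ωB97M-V/def2-TZVP//B3LYP-D3(BJ)/def2-SVP in the gas phase that comes to 18.1 kcal/mol.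

The standard state of a free energy says at which concentration or pressure every species is taken to stand, and for dissolved molecules that is by convention a fixed molar concentration. Our last entry of this kind is a barrier in free energy (harmonic, 1 M) above the separated molecules at ωB97M-V/def2-TZVP//B3LYP-D3(BJ)/def2-SVP in the gas phase that comes to 16.2 kcal/mol.

From where else can we start the count? A second count gives a barrier in electronic energy above the complex of the two partners at ωB97M-V/def2-TZVP//B3LYP-D3(BJ)/def2-SVP in the gas phase that comes to 9.3 kcal/mol. On the same zero we also have a barrier in free energy (harmonic, 1 M) above the complex of the two partners at ωB97M-V/def2-TZVP//B3LYP-D3(BJ)/def2-SVP in the gas phase that comes to 13.7 kcal/mol.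

Where does the step lead? The path ends in a -22.2 kcal/mol reaction energy in electronic energy between the minima at the two ends of the path at ωB97M-V/def2-TZVP//B3LYP-D3(BJ)/def2-SVP in the gas phase. We also note a -21.4 kcal/mol reaction energy in electronic energy between the minima at the two ends of the path at B3LYP-D3(BJ)/def2-SVP in the gas phase. The step delivers a -29.4 kcal/mol reaction energy in electronic energy between the separate, relaxed molecules of the two sides at ωB97M-V/def2-TZVP//B3LYP-D3(BJ)/def2-SVP in the gas phase. The blind forecast of -24.0 kcal/mol for the reaction energy in electronic energy between the separate, relaxed molecules of the two sides at ωB97M-V/def2-TZVP//B3LYP-D3(BJ)/def2-SVP in the gas phase lies 5.4 kcal/mol over the calculated value.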